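We draw the 3-furyl member first: `COC[N:3]=[N+:4]=[N-:9].c1cc(C[C:5]#[CH:7])co1>>COC[n:3]1[n:4][n:9][cH:7][c:5]1Cc1ccoc1`. Beside it goes the trifluoromethoxy member: `COC[N:3]=[N+:4]=[N-:9].FC(F)(F)OC[C:5]#[CH:7]>>COC[n:3]1[n:4][n:9][cH:7][c:5]1COC(F)(F)F`. The azide `COC[N:3]=[N+:4]=[N-:9]` is common to both, with its methoxymethyl group on N3. Its partner in each case is a terminal alkyne, with a hydrogen on C7 and a methylene on C5. That methylene bears the 3-furyl ring in one member and the trifluoromethoxy group in the other. N3-C5 forms and N9-C7 forms, and the azide and the alkyne close into a ring. We have touched no reacting atom: the change sits on the methylene, one carbon away from C5.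

What should one expect from these structures? The forecaster reasoned that the trifluoromethoxy group would pull density off the alkyne through the methylene. It thought the 3-furyl group would be close to neutral through the methylene. The forecaster argued that the azide should donate into the alkyne, and it concluded that the trifluoromethoxy member would have the lower barrier. It expected the intervening carbon to damp the effect, and it guessed a figure for the gap.

Energies are given in electronic energy at ωB97M-V/def2-TZVP//B3LYP-D3(BJ)/def2-SVP in the gas phase and a barrier is counted from the separated molecules, unless something else is named. The blind forecast that the trifluoromethoxy member would have the lower barrier holds: the barrier in electronic energy above the separated molecules at ωB97M-V/def2-TZVP//B3LYP-D3(BJ)/def2-SVP in the gas phase for the 3-furyl member, 17.9 kcal/mol, is higher than that for the trifluoromethoxy member, 16.7 kcal/mol. As to the size of the difference, the blind forecast of 1.0 kcal/mol for the gap by which the trifluoromethoxy member would lie below the other, both barriers taken in electronic energy above the separated molecules at ωB97M-V/def2-TZVP//B3LYP-D3(BJ)/def2-SVP in the gas phase, came out 0.2 kcal/mol too small, which counts as a hit. In the calculation, the barrier in electronic energy above the separated molecules at ωB97M-V/def2-TZVP//B3LYP-D3(BJ)/def2-SVP in the gas phase of the 3-furyl member lies 1.2 kcal/mol above that of the trifluoromethoxy member.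

Now we turn to the transition states. The changed group stands on the methylene at C5. The next bond to ask about is N3-C5, and then N9-C7. N3-C5 at the transition state of the 3-furyl member, 2.21 Å, is longer than N9-C7, 2.12 Å. For comparison, N3-C5 at the transition state of the trifluoromethoxy member, 2.20 Å, is longer than N9-C7, 2.13 Å.

How far has each bond come? The bond orders are of Wiberg's kind, in the IAO basis, at B3LYP-D3(BJ)/def2-SVP. N9-C7 and N3-C5 are about equally far along at the transition state of the 3-furyl member, and at the transition state of the trifluoromethoxy member, N9-C7 and N3-C5 are about equally far along. Across the pair, the two members are about the same in the N3-C5 distance, the N9-C7 distance, the share of its change in bond order that N3-C5 has made and the share of its change in bond order that N9-C7 has made, all at the transition state. The transition state is early in both members.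

Where does the step end? The reaction energy in electronic energy between the separate, relaxed molecules of the two sides at ωB97M-V/def2-TZVP//B3LYP-D3(BJ)/def2-SVP in the gas phase for the trifluoromethoxy member, -77.4 kcal/mol, and that for the 3-furyl member, -77.0 kcal/mol, are about the same. On the board's last line, the barrier in electronic energy above the separated molecules at B3LYP-D3(BJ)/def2-SVP in the gas phase for the 3-furyl member, 11.5 kcal/mol, is higher than that for the trifluoromethoxy member, 9.5 kcal/mol.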